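Reading `COC(=O)c1ccc([C:7](=[CH2:1])[N-:3][N+:8]#[C:9]C)cc1>>COC(=O)c1ccc([C:7]2=[N:3][N:8]=[C:9](C)[CH2:1]2)cc1`, the bond to be made is C9-C1, and no bond is drawn as broken; C7-C1 drops to a single bond, N3-C7 rises to a double bond, and the triple bond C9-N8 has to become a double bond.

The step drawn here, read from left to right, is a 1,5-electrocyclisation of an N-vinyl nitrile imine.

The reactant, `[CH2:1]=[C:7]([N-:3][N+:8]#[C:9]C)c1ccc(C(=O)OC)cc1`, is an open chain of five atoms that starts at the terminal methylene carbon C1 and runs through C7, N3 and N8 to C9. C1 is joined to C7 by a double bond, and N8 to C9 by a triple bond, with single bonds linking C7 to N3 and N3 to N8. Formal charges stand on two neighbouring atoms, minus on N3 and plus on N8. C1 carries two hydrogens and no other substituent. C7 carries a benzene ring, and the position para to C7 on that ring holds a methyl ester group. C9 carries a methyl group. The product, `COC(=O)c1ccc([C:7]2=[N:3][N:8]=[C:9](C)[CH2:1]2)cc1`, is a five-membered ring of three carbons and two adjacent nitrogens, and it has no formal charge. C1 is the ring methylene there, flanked by C7 and C9, and each of these two carbons is double-bonded to a ring nitrogen, C7 to N3 and C9 to N8.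

The comparison is of electronic energies in the gas phase; both levels are run on one set of geometries, from B3LYP-D3(BJ)/def2-SVP; reaction energies are differences between the reactant and the product, each at its lowest located minimum.

For this step the calculation gives a reaction energy of -41.3 kcal/mol at B3LYP-D3(BJ)/def2-SVP and of -51.7 kcal/mol at ωB97M-V/def2-TZVP; that is a shift of -10.4 kcal/mol.

For this class (133 counted steps), the shift has its median at -11.2 kcal/mol; -12.4 kcal/mol to -10.3 kcal/mol holds eight of ten; among those counted, this step lies inside that span.

As to a further step of the class, the class's rule gives that step's reaction energy at ωB97M-V/def2-TZVP as the one at B3LYP-D3(BJ)/def2-SVP less 11.2 kcal/mol, usually to within 1.2 kcal/mol (how far that span reaches from its median); that margin is on the change of level alone.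

Applied to this step, the rule turns -41.3 kcal/mol into -52.5 kcal/mol (less 11.2 kcal/mol); at ωB97M-V/def2-TZVP the calculation gives -51.7 kcal/mol, 0.8 kcal/mol away, inside the margin.

How often such an estimate holds was counted on some computed cases of the class; for further cases it may hold less often.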